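How high is the barrier for this step, and what does the system look like at the top of it? We put the whole step on the board: `C/C=C/C=C/[C@@H](O)C(F)(F)[C:4](C(C)(C)C)=[O:1].[RuH:6]<-1<-2<-3<-4<-56(<-[cH]7[cH]1[c]2([cH]3[cH]4[c]75C(C)C)C)<-[NH2:3]CC[N]6S(C)(=O)=O>>C/C=C/C=C/[C@@H](O)C(F)(F)[C@H:4](C(C)(C)C)[OH:1].[Ru:6]1<-2<-3<-4<-5<-6([N](CC[NH:3]1)S(C)(=O)=O)<-[cH]1[cH]6[c]2(C(C)C)[cH]5[cH]3[c]41C`. The geometries and energies stem from a neural network potential, OrbMol v2. An arrow marks a ligand atom that lends electrons to the metal, and neighbouring carbons with arrows are held side-on as one unit. Let us read the metal first: the ligands on Ru6 at the start include cymene and a mesylated ethylenediamine. Ru6 also carries the hydride H6, and N3, the amine nitrogen bonded to Ru6, carries the proton H3. The other nitrogen, bearing the methanesulfonyl group, is bonded to Ru6 too. Now the partner, a ketone: C4 is doubly bonded to O1 and carries a tert-butyl group and a difluorinated carbon, which leads on to a secondary alcohol and a diene. What happens here is the reduction of a carbonyl group by a ruthenium hydride and the amine bound beside it. In the drawing C4-H6 and O1-H3 form while Ru6-H6 and N3-H3 break. The organic partner ends as a diol with a new stereocentre at C4, and Ru6 keeps both nitrogens.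

Do the partners part company at either end of the step? The two molecules lie together as one complex at the start and at the end. What can we say about the shape at the three points? No bond lengths are given for the start and the end, as too few were checked. C4-H6 is 1.46 Å at the saddle point, and at the saddle point Ru6-H6 is 1.77 Å. At the saddle point O1-H3 is 1.71 Å, and at the transition state N3-H3 reads 1.04 Å. O1-C4 measures 1.26 Å at the transition state, and Ru6-N3 is 2.12 Å at the transition state. At the saddle point the angle Ru6-H6-C4 comes to 148°, and at the saddle point the angle N3-H3-O1 comes to 155°. Do the hydride and the proton cross together, or does one go ahead? At this saddle point the hydride is the atom on the move, and the proton is still on nitrogen. Does the path stop anywhere between the minima? A stop on the way, at an ion pair in which only the hydride has moved, is not ruled out by this method, and it would mean a second saddle point.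

Last come the energies. OrbMol v2 approximates ωB97M-V/def2-TZVPD; a small network taught at that level on similar steps corrected the electronic energies. Zero-point energy is missing from the electronic energies, while a hydrogen moves in this step. Counting starts at the first minimum, in gas-phase electronic energy. We find a saddle point 9.8 kcal/mol above the start. The start is one located arrangement of the partners, in one conformer, which need not be the lowest. How far downhill does the step run? The second minimum sits 3.8 kcal/mol below the first, and the step has a return barrier of 13.6 kcal/mol.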